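Two bonds have to be made in `C[C:9]1=[CH:1]CC[CH:4]=[CH:5]1.FC(F)[CH:6]=[O:2]>>C[C:9]1=[CH:5][C@H:4]2CC[C@@H:1]1[C@@H:6](C(F)F)[O:2]2`: C1-C6 and C4-O2. In the same step, C1-C9 drops to a single bond, C5-C4 drops to a single bond and C6-O2 drops to a single bond, while C9-C5 rises to a double bond. As drawn, from left to right, this step is a hetero-Diels-Alder reaction of a diene with a heterodienophile. The diene `C[C:9]1=[CH:1]CC[CH:4]=[CH:5]1` is a ring of six atoms as drawn, with C1 and C4 at the ends of its diene unit, two methylene groups linking them, and the methyl group on C9. The heterodienophile `[O:2]=[CH:6]C(F)F` carries the difluoromethyl group on C6. The transition state in question is endo with respect to the difluoromethyl group, and its reacting atoms form a ring of six atoms. How high is the barrier at this saddle point? What changes when one kind of energy replaces another, and what changes when the count starts from a different point?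

A first figure needs a convention: unless something else is named, barriers are counted from the separated molecules and given in electronic energy, in the gas phase, at ωB97M-V/def2-TZVP//B3LYP-D3(BJ)/def2-SVP. The calculation gives a 14.9 kcal/mol barrier in electronic energy above the separated molecules at ωB97M-V/def2-TZVP//B3LYP-D3(BJ)/def2-SVP in the gas phase. The vibrational ground state enters with a 16.8 kcal/mol barrier in electronic energy with zero-point energy above the separated molecules at ωB97M-V/def2-TZVP//B3LYP-D3(BJ)/def2-SVP in the gas phase. Enthalpy comes next, as a 16.0 kcal/mol barrier in enthalpy above the separated molecules at ωB97M-V/def2-TZVP//B3LYP-D3(BJ)/def2-SVP in the gas phase. The free energy of activation is the free-energy difference between the transition state and its starting point in a given standard state. A harmonic treatment of the vibrations brings a 30.5 kcal/mol barrier in free energy (harmonic, 1 atm) above the separated molecules at ωB97M-V/def2-TZVP//B3LYP-D3(BJ)/def2-SVP in the gas phase. Handling the low modes after Grimme leads to a 30.7 kcal/mol barrier in free energy (low modes after Grimme, 1 atm) above the separated molecules at ωB97M-V/def2-TZVP//B3LYP-D3(BJ)/def2-SVP in the gas phase. A change of standard state completes the series, with a 28.8 kcal/mol barrier in free energy (low modes after Grimme, 1 M) above the separated molecules at ωB97M-V/def2-TZVP//B3LYP-D3(BJ)/def2-SVP in the gas phase. Its harmonic counterpart is a 28.6 kcal/mol barrier in free energy (harmonic, 1 M) above the separated molecules at ωB97M-V/def2-TZVP//B3LYP-D3(BJ)/def2-SVP in the gas phase.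

Until now, every count has started from the separated molecules. How does the barrier read when the two partners have formed a complex? Starting from that complex, the same saddle point carries a 19.2 kcal/mol barrier in electronic energy above the complex of the two partners at ωB97M-V/def2-TZVP//B3LYP-D3(BJ)/def2-SVP in the gas phase. The corresponding figure with the low modes after Grimme is a 21.7 kcal/mol barrier in free energy (low modes after Grimme, 1 atm) above the complex of the two partners at ωB97M-V/def2-TZVP//B3LYP-D3(BJ)/def2-SVP in the gas phase. How far apart do the two zeros lie? Counted from the complex of the two partners the barrier in electronic energy at B3LYP-D3(BJ)/def2-SVP in the gas phase is 7.3 kcal/mol higher than counted from the separated molecules. One caution: in a basis of this size each partner borrows the other's basis functions once the two are close, which lowers the complex and the transition state by a few kcal/mol against the separated molecules (basis-set superposition).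

Where does the step lead? It ends in `CC1=C[C@H]2CC[C@@H]1[C@@H](C(F)F)O2`. The path shows a -21.5 kcal/mol reaction energy in electronic energy between the minima at the two ends of the path at B3LYP-D3(BJ)/def2-SVP in the gas phase. The step has a -25.2 kcal/mol reaction energy in electronic energy between the minima at the two ends of the path at ωB97M-V/def2-TZVP//B3LYP-D3(BJ)/def2-SVP in the gas phase.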